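`CC(N)[N:3]=[C:5]=O.C=[CH:7]C`

C5-C7, N3-H7, C7-H7 and N3-C5: those are the four bonds to watch in `CC(N)[N:3]=[C:5]=O.C=[CH:7]C>>C=[C:7](C)[C:5](=O)[NH:3]C(C)N`. In this step a carbon-carbon bond forms, a hydrogen-nitrogen bond forms, a carbon-hydrogen bond breaks and a carbon-nitrogen double bond becomes a single bond; the steps of its class, steps that start from two molecules, taken from a public data set and computed anew, all share this pattern of bonds between the same elements. The class takes in which changing bonds share an atom and leaves out all else in a structure; in size the members go up to 10 non-hydrogen atoms.

What do you have in front of you? One molecule, `CC(N)[N:3]=[C:5]=O`, is an isocyanate: a chain of N3, C5 and an oxygen, with a double bond from C5 to each of its two neighbours. Now look at N3 as drawn. It bears C5 and one substituent, a carbon that carries a methyl group, an amino group and a hydrogen, and N3 itself has no hydrogen. The other molecule, `C=[CH:7]C`, is propene. Which of its carbons reacts? C7, the middle one of the three, which bears a methylene end through a double bond, a methyl group and H7. What happens at C7? C7-H7 breaks, and C5-C7 forms in its place. And where does H7 end up? On N3, where N3-H7 forms, and N3-C5 drops to a single bond. At the saddle point N3, C5, C7 and H7 form a ring of four atoms. What is new in the product, `C=[C:7](C)[C:5](=O)[NH:3]C(C)N`? C5 now bears the oxygen, N3 and C7 as an amide carbon, and N3 bears the former H7.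

B3LYP-D3(BJ)/def2-SVP for energies, geometries and harmonic frequencies alike, ideal gases at 298.15 K and 1 atm each; in this class two molecules meet at the saddle point, and barriers count from the separated molecules. Zero-point energy, thermal enthalpy and entropy all change on the way up; the first two changes, and minus the temperature times the third, make the electronic barrier a free energy of activation. In electronic energy the barrier is 56.1 kcal/mol, in free energy 66.7 kcal/mol: this step's correction comes to +10.6 kcal/mol. Two molecules become one unit at the saddle point, so free motion turns into vibration: the entropy term alone comes to +13.1 kcal/mol. 75 steps counted for the class: a median correction of +9.0 kcal/mol, four in five between +7.4 kcal/mol and +11.2 kcal/mol; this step's correction lies inside that range. A margin of 2.2 kcal/mol around the electronic barrier plus 9.0 kcal/mol took in at least four in five of these steps: keep it for a further step. This step's own sum, 65.1 kcal/mol, misses the computed 66.7 kcal/mol by 1.6 kcal/mol: inside the margin.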